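In methanol, `[CH3:4][OH:6]`, the carbon C4 carries H4 and the oxygen O6 carries H6. In the ketone `COC(=O)c1ccc([C:9](C)=[O:1])cc1`, the carbonyl carbon C9 stands between a methyl group and a benzene ring, and the ring bears a methyl ester group para to it; O1 is the carbonyl oxygen. As drawn, the reaction is `[CH3:4][OH:6].COC(=O)c1ccc([C:9](C)=[O:1])cc1>>[CH2:4]=[O:6].COC(=O)c1ccc([C@H:9](C)[OH:1])cc1`. As drawn, from left to right, this step is an uncatalysed transfer of two hydrogens from an alcohol to a carbonyl group. Reading the two sides against each other, H4-C9 and H6-O1 form, and H4-C4 and O6-H6 break. C4-O6 rises to a double bond in formaldehyde, `C=O`, and C9-O1 drops to a single bond in the alcohol `COC(=O)c1ccc([C@H](C)O)cc1`.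

The forecaster pictured both hydrogens moving in one cyclic arrangement, H4 as a hydride and H6 as a proton. The forecaster reasoned that oxidising methanol to formaldehyde would be strongly uphill. It expected reduction of the ketone to pay back less than that, because conjugation with the ring would be lost. It expected the ester group to pull the balance slightly toward products, and it concluded that the net would stay uphill. The forecaster judged that a hydride and proton shift between two neutral molecules would be very demanding with no metal or acid to polarise the carbonyl. It expected the conjugated ketone to be a reluctant acceptor, and it expected the ester group to help only modestly.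

How high, then, is the saddle point? Barriers are counted from the separated molecules; unless something else is named they are given in electronic energy, in the gas phase, at ωB97M-V/def2-TZVP//B3LYP-D3(BJ)/def2-SVP. The calculation finds a barrier in electronic energy above the separated molecules at ωB97M-V/def2-TZVP//B3LYP-D3(BJ)/def2-SVP in the gas phase that comes to 33.6 kcal/mol. The blind forecast of 44.0 kcal/mol for the barrier in electronic energy above the separated molecules at ωB97M-V/def2-TZVP//B3LYP-D3(BJ)/def2-SVP in the gas phase came out 10.4 kcal/mol too high.

The count can also start from the complex that the two partners form. From that complex the path shows a barrier in electronic energy above the complex of the two partners at ωB97M-V/def2-TZVP//B3LYP-D3(BJ)/def2-SVP in the gas phase that comes to 40.7 kcal/mol. Counted from the complex of the two partners the barrier in electronic energy at B3LYP-D3(BJ)/def2-SVP in the gas phase is 11.8 kcal/mol higher than counted from the separated molecules. One caution: in a basis of this size each partner borrows the other's basis functions once the two are close, which lowers the complex and the transition state by a few kcal/mol against the separated molecules (basis-set superposition).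

Side by side, the barrier in electronic energy above the separated molecules in the gas phase, always with the saddle point and the minima on both sides as optimised at B3LYP-D3(BJ)/def2-SVP, comes to 25.0 kcal/mol at B3LYP-D3(BJ)/def2-SVP, 32.0 kcal/mol at M06-2X/6-31G(d), 32.4 kcal/mol at M06-2X/def2-TZVP and 33.6 kcal/mol at ωB97M-V/def2-TZVP. Set against B3LYP-D3(BJ)/def2-SVP, M06-2X/6-31G(d)//B3LYP-D3(BJ)/def2-SVP raises the barrier, counted from the separated molecules, by 6.9 kcal/mol, both in electronic energy in the gas phase. Set against B3LYP-D3(BJ)/def2-SVP, M06-2X/def2-TZVP//B3LYP-D3(BJ)/def2-SVP raises the barrier, counted from the separated molecules, by 7.4 kcal/mol, both in electronic energy in the gas phase.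

The medium comes last. Going from the gas phase to a conductor-like polarizable continuum model of acetonitrile at B3LYP-D3(BJ)/def2-SVP, in electronic energy, raises the barrier, counted from the separated molecules, by 2.2 kcal/mol, and going from the gas phase to the SMD (solvation model based on density) continuum model of acetonitrile at B3LYP-D3(BJ)/def2-SVP, in electronic energy, raises the barrier, counted from the separated molecules, by 1.3 kcal/mol. Likewise, going from the gas phase to a conductor-like polarizable continuum model of toluene at B3LYP-D3(BJ)/def2-SVP, in electronic energy, raises the barrier, counted from the separated molecules, by 1.3 kcal/mol, and going from the gas phase to the SMD (solvation model based on density) continuum model of toluene at B3LYP-D3(BJ)/def2-SVP, in electronic energy, moves the barrier, counted from the separated molecules, by 1.0 kcal/mol, which counts as about the same.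

What remains is where the step leads. The path closes with a reaction energy in electronic energy between the minima at the two ends of the path at ωB97M-V/def2-TZVP//B3LYP-D3(BJ)/def2-SVP in the gas phase that comes to 8.3 kcal/mol. It also has a reaction energy in electronic energy between the minima at the two ends of the path at B3LYP-D3(BJ)/def2-SVP in the gas phase that comes to 11.1 kcal/mol. The two sides show a reaction energy in electronic energy between the separate, relaxed molecules of the two sides at ωB97M-V/def2-TZVP//B3LYP-D3(BJ)/def2-SVP in the gas phase that comes to 9.3 kcal/mol. The blind forecast of 8.0 kcal/mol for the reaction energy in electronic energy between the separate, relaxed molecules of the two sides at ωB97M-V/def2-TZVP//B3LYP-D3(BJ)/def2-SVP in the gas phase came out 1.3 kcal/mol too low, which counts as a hit.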